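Start with what sits on the reacting atoms. The azide `C[N:7]=[N+:4]=[N-:9]` has a methyl group on N7, nothing on the far end N9, and N4 in the middle of the chain. The alkyne `C[C:1]#[C:3]c1cccc(F)c1` has a methyl group on C1 and a fluorophenyl ring on C3, with the fluorine meta to the triple bond. So the alkyne has two different ends, and so does the azide. Each end of the azide can reach for either end of the alkyne. That gives two ways to line the partners up, and two products to draw from one pair of starting materials.

Path 2 pairs the methyl-bearing nitrogen with the aryl-bearing carbon: `C[N:7]=[N+:4]=[N-:9].C[C:1]#[C:3]c1cccc(F)c1>>C[n:7]1[n:4][n:9][c:1](C)[c:3]1-c1cccc(F)c1`. Here N7-C3 forms and N9-C1 forms. The product `C[c:1]1[n:9][n:4][n:7](C)[c:3]1-c1cccc(F)c1` has the methyl group on N7 beside the aryl group on C3, and the methyl group on C1 beside the bare N9. Path 1 swaps the pairing: `C[N:7]=[N+:4]=[N-:9].C[C:1]#[C:3]c1cccc(F)c1>>C[n:7]1[n:4][n:9][c:3](-c2cccc(F)c2)[c:1]1C`. Now N7-C1 forms and N9-C3 forms. The product `C[c:1]1[c:3](-c2cccc(F)c2)[n:9][n:4][n:7]1C` has its two methyl groups on neighbouring atoms, N7 and C1, and the aryl group on C3 beside N9. Both products carry a ring of five atoms, three nitrogens in a row and two carbons, and both have lost the triple bond. The same atoms go in, and the pairing is what differs.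

That leaves three things open. How far have the new bonds come at each transition state? Does either bond run ahead of its partner? And how high is the barrier on each path?

Charges are IAO charges and bond orders are Wiberg bond orders in the IAO basis, at B3LYP-D3(BJ)/def2-SVP.

On path 2 the reacting atoms form a ring of five atoms at the transition state. N7-C3 stands at 20% of its change in bond order at the transition state of path 2, and N9-C1 stands at 23% of its change in bond order. On path 1 the reacting atoms likewise form a ring of five atoms at the transition state. N7-C1 stands at 21% of its change in bond order at the transition state of path 1, and N9-C3 stands at 21% of its change in bond order.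

Now the height of the climb on each path. Here the level is ωB97M-V/def2-TZVP//B3LYP-D3(BJ)/def2-SVP in the gas phase, energies are told in electronic energy and a barrier is measured from the separated molecules, save where something else is named. In the calculation, from path 2 to path 1 the barrier in electronic energy above the separated molecules at ωB97M-V/def2-TZVP//B3LYP-D3(BJ)/def2-SVP in the gas phase goes up by 1.5 kcal/mol, from 20.2 kcal/mol to 21.7 kcal/mol. With both barriers on the page, path 2 is favoured over path 1, of the paths computed.

What tells the two transition states apart? Begin with the pair of new bonds on each path, and ask whether one of them runs ahead. N9-C1 and N7-C3 are about equally far along at the transition state of path 2, and N9-C3 and N7-C1 are about equally far along at the transition state of path 1. Where do the two transition states stand along their paths? The transition state is early in both paths.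

The two ends of the azide come next: the two paths are about the same in the charge on N7 and the charge on N9, all at the transition state. That leaves the alkyne carbons, one bearing the methyl group and one bearing the aryl ring. The optimised structure has -0.05 e on C3 at the transition state of path 2 and -0.03 e on C1. Its rival has 0.00 e on C1 at the transition state of path 1 and -0.08 e on C3.

What about the two products, once the rings have closed and the molecules have relaxed? The reaction energy in electronic energy between the separate, relaxed molecules of the two sides at ωB97M-V/def2-TZVP//B3LYP-D3(BJ)/def2-SVP in the gas phase on path 2, -73.2 kcal/mol, is higher than that on path 1, -74.5 kcal/mol.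

A second pair of barriers stands beside the pair given above: the barrier in electronic energy above the separated molecules at B3LYP-D3(BJ)/def2-SVP in the gas phase on path 2, 14.8 kcal/mol, is lower than that on path 1, 16.3 kcal/mol.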